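I read the drawing first. `CCC(C)=[C:6]=[O:9].O=[C:2]=[CH:3]C(F)(F)F>>CC/C(C)=[C:6]1/[O:9][C:2](=O)[C@H:3]1C(F)(F)F`. On the left stands `CCC(C)=[C:6]=[O:9]`. C6 sits in the middle of a cumulated chain, doubly bonded to O9 on one side and to a carbon on the other. That outer carbon carries a methyl group and an ethyl group. Beside it stands `O=[C:2]=[CH:3]C(F)(F)F`. C2 sits in the same kind of chain, doubly bonded to its own oxygen and to C3. C3 carries one hydrogen and the trifluoromethyl group. So C6 has two alkyl groups one atom away, and C3 bears the trifluoromethyl group directly. I commit to that reading.

Now the right side: `CC/C(C)=[C:6]1/[O:9][C:2](=O)[C@H:3]1C(F)(F)F`. I count the ring in this drawn molecule: four atoms, with a double bond leaving it at one corner and a carbonyl group at another. Going round it I meet C6, O9, C2 and C3. The trifluoromethyl group stays on C3. The ethyl and methyl groups stay on the carbon outside the ring.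

Which bonds must change? C3-C6 forms. C2-O9 forms. C3-C2 drops to a single bond. C6-O9 drops to a single bond. The two new bonds are what I will watch.

The step drawn here, read from left to right, is a [2+2] cycloaddition of two ketenes to a 4-alkylidene beta-lactone (the diketene type).

Before any number, I take up a blind forecast made from these structures alone. The forecaster reasoned that the two alkyl groups would push electron density into the cumulated chain. It reasoned that this would make O9 a reasonable nucleophile. The forecaster thought that the trifluoromethyl group would pull density from C3. It concluded that C2 would be exceptionally electrophilic. The forecaster expected the most nucleophilic site to attack the most electrophilic site, O9 going to C2. That contact should give C3 carbanion character and C6 acylium-like character. Ring closure by C3 adding to C6 should then come once the termini are aligned. So C2-O9 should change ahead of C3-C6 along the path. The forecaster pictured two recognizable stages: heteroatom attack, then carbon-carbon closure on the descent. The forecaster judged that the activated electrophile would ease the barrier. It guessed that the transition state would be central.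

Now the path, from the reactant end. Energies are given in electronic energy at B3LYP-D3(BJ)/def2-SVP in the gas phase, unless something else is named, and a barrier is counted from the complex of the two partners. Bond orders are Wiberg bond orders in the IAO basis. On the climb I look at the distance across each new bond and at its bond order. 24% into the stretch of the path in which the bonds change, the electronic energy at B3LYP-D3(BJ)/def2-SVP in the gas phase stands at 27.3 kcal/mol above the complex of the two partners; C3-C6 is 1.91 Å long (bond order 0.40), C2-O9 is 2.79 Å long (0.08).

Where does the transition state lie? The transition state comes at 47% of the stretch of the path in which the bonds change. On its position, the blind forecast that the transition state would be central holds: judged by how far the bond changes have come, the transition state is central.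

How high is it? The calculation gives a 29.9 kcal/mol barrier in electronic energy above the complex of the two partners at B3LYP-D3(BJ)/def2-SVP in the gas phase. Beside it stands a 33.3 kcal/mol barrier in electronic energy above the complex of the two partners at ωB97M-V/def2-TZVP//B3LYP-D3(BJ)/def2-SVP in the gas phase. The blind forecast of 20.0 kcal/mol for the barrier in electronic energy above the complex of the two partners at B3LYP-D3(BJ)/def2-SVP in the gas phase was 9.9 kcal/mol too low.

And the timing of the two new bonds? C3-C6 is half changed at 28% of the stretch of the path in which the bonds change, and C2-O9 is half changed at 72% of that stretch. C3-C6 is further along than C2-O9 at the transition state.

Now the sequence. The blind forecast that C2-O9 would change before C3-C6 along the path does not hold: along the path C2-O9 lags behind C3-C6.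

Then the shape of the path. The forecast that the path would run in two stages does not hold: the path runs in one stage.

I look past the saddle point now, at the same two contacts. 50% into the stretch of the path in which the bonds change, the electronic energy at B3LYP-D3(BJ)/def2-SVP in the gas phase stands at 29.8 kcal/mol above the complex of the two partners; C3-C6 is 1.58 Å long (bond order 0.80), C2-O9 is 2.40 Å long (0.19). The point at 50% of that stretch is not the path's end: its energy stands 56.9 kcal/mol above the minimum at the product end of the path. Next comes a reaction energy of -27.1 kcal/mol in electronic energy between the minima at the two ends of the path at B3LYP-D3(BJ)/def2-SVP in the gas phase.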